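Notes to self on this fragmentation. Start from the drawing: `C[N:1](C(N)=O)[CH2:5][CH2:4]C`. N1 carries three things: a methyl group, the carbonyl carbon of a urea unit whose other nitrogen is a free amino group, and the propyl chain through C5. C5 is a methylene carbon, and one of its hydrogens is H5. Next along the chain is C4, also a methylene, and it ends in a methyl group.

The products are `[H]/[C-:5]=[N+:1](\C)C(N)=O` and ethane, `C[CH3:4]`. To get there, C5-C4 breaks and C5-H5 breaks, while C4-H5 forms. So H5 moves from C5 to its neighbour C4, and the two-carbon end of the chain leaves with it. What stays on N1 is a carbon with a single hydrogen, drawn with a negative formal charge next to a positive N1, and C5-N1 rises to a double bond in the drawing. At the saddle point C5, C4 and H5 form a three-membered ring of reacting atoms; C5-N1 lies outside that ring.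

The saddle point and the minima on both sides were optimised at B3LYP-D3(BJ)/def2-SVP; the remaining levels are single points on those structures.

Questions to keep open. How high is the barrier for pulling ethane out of the chain this way? What number does each level put on it? How many kcal/mol separate the other levels from the geometry's own?

Convention for the energies: what follows is electronic energy at B3LYP-D3(BJ)/def2-SVP in the gas phase wherever nothing else is named, with each barrier counted from the minimum at the reactant end of the path.

For the barriers, keeping the structures of the saddle point and of the minima on both sides as B3LYP-D3(BJ)/def2-SVP gave them, the barrier in electronic energy above the minimum at the reactant end of the path in the gas phase is 73.9 kcal/mol at B3LYP-D3(BJ)/def2-SVP, 74.0 kcal/mol at B3LYP/def2-SVP and 79.3 kcal/mol at M06-2X/def2-TZVP.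

The reaction energies get their own lines. The geometry's own level yields a 53.4 kcal/mol reaction energy in electronic energy between the minima at the two ends of the path at B3LYP-D3(BJ)/def2-SVP in the gas phase. Next in the series stands a 51.4 kcal/mol reaction energy in electronic energy between the minima at the two ends of the path at B3LYP/def2-SVP//B3LYP-D3(BJ)/def2-SVP in the gas phase. The third entry is a 54.5 kcal/mol reaction energy in electronic energy between the minima at the two ends of the path at M06-2X/def2-TZVP//B3LYP-D3(BJ)/def2-SVP in the gas phase.

Now the shifts in the barrier, same order of levels. Set against B3LYP-D3(BJ)/def2-SVP, B3LYP/def2-SVP//B3LYP-D3(BJ)/def2-SVP moves the barrier, counted from the minimum at the reactant end of the path, by 0.0 kcal/mol, which counts as about the same, both in electronic energy in the gas phase. Set against B3LYP-D3(BJ)/def2-SVP, M06-2X/def2-TZVP//B3LYP-D3(BJ)/def2-SVP raises the barrier, counted from the minimum at the reactant end of the path, by 5.3 kcal/mol, both in electronic energy in the gas phase.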